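How high is the barrier when this alkene meets copper and boron? The drawing gives the step: `[Cu:3]<-1(<-[P:4](C(C)C)(C(C)C)C(C)C)(<-[CH:1](CSc2nc(sn2)NC(Nc2ccc(cc2)Cl)=S)=[CH2:2]1)[B:5]1OC(C)(C(C)(C)O1)C>>[Cu:3]([C@H:1](CSc1nc(sn1)NC(=S)Nc1ccc(cc1)Cl)[CH2:2][B:5]1OC(C)(C(C)(C)O1)C)<-[P:4](C(C)C)(C(C)C)C(C)C`. What happens here is an insertion of an alkene into a copper-boron bond that leaves copper on the inner carbon. On Cu3 sit B5, the boron of a pinacol boryl group, and the alkene C1-C2, held side-on, with the side chain on C1 running through a sulfur to a thiadiazole that carries a chlorophenyl thiourea. The ligands of Cu3 at the start include triisopropylphosphine. The origin of energies and structures is a neural network potential named OrbMol v2; OrbMol v2 aims to copy ωB97M-V/def2-TZVPD, and a small network taught at this level on similar steps corrected energies and geometries alike. As the drawing has it, C2-B5 forms while Cu3-B5 and Cu3-C2 break. The complex was computed as a singlet at all three points.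

The forecaster saw the drawing, the kind of step, the method and a note on the starting form, but no number. The forecaster reasoned that the boryl group, a strong electron donor with an empty boron orbital, would move onto C2, the less hindered end of the alkene, while copper slid onto C1. It pictured a saddle point with copper, B5, C2 and C1 nearly in one plane. It judged that the alkene was only weakly held, that little hold had to be given up, and that filled copper orbitals would push electrons into the alkene and make C2 nucleophilic towards boron. It expected the phosphine, a good donor, to stay on and bend towards linear as the product formed, relieving crowding at the metal, while the pinacol ring turned to line up its empty orbital with C2. It treated the side chain as a minor steric and inductive influence that would slightly favour copper on C1 and leave the mechanism alone. It reasoned that the empty boron orbital would assist the transfer and keep the barrier modest, and that a strong carbon–boron bond and an alkyl copper replacing a weak alkene hold and the copper–boron bond would make the step strongly downhill. It called the saddle early, with Cu3-B5 stretching only modestly.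

Here is what came out. The zero is the first minimum, in gas-phase electronic energy. The answer to the opening question is a 9.8 kcal/mol barrier. One starting conformer underlies the barrier. For the barrier the guess came to 11.0 kcal/mol, 1.2 kcal/mol too high. Counted from the start, the final form is 21.3 kcal/mol lower. For end minus start the forecast came to -23.0 kcal/mol, 1.7 kcal/mol too low. At the outset Cu3-B5 is 2.04 Å, at the top 2.03 Å. On Cu3-B5 in the transition state the forecaster offered 2.13 Å, which is 0.10 Å too long. Cu3-C2 moves from 2.00 Å at the outset to 1.96 Å at the top and to 2.89 Å at the finish. C2-B5 is 1.56 Å at the finish. The saddle-point length of C2-B5 is left out, as the method fixes it less well. At the outset C1-C2 is 1.39 Å, at the top 1.47 Å, at the finish 1.54 Å. At the outset Cu3-C1 is 2.06 Å, at the top 2.01 Å, at the finish 1.97 Å. Cu3-P4 is 2.25 Å at the outset, 2.18 Å at the top and 2.23 Å at the finish. The drawing set the direction of addition, the calculation did not choose it, and the direction with Cu3 on C2 is not told here. No other reactive group of the molecule was examined. The other steps of the cycle were left out.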